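`CC[C:6]#[N+:1][N-:3]C.CC(C)[C:8]#[CH:5]>>CC[c:6]1[n:1][n:3](C)[c:8](C(C)C)[cH:5]1`

`CC[C:6]#[N+:1][N-:3]C.CC(C)(C)[C:8]#[CH:5]>>CC[c:6]1[n:1][n:3](C)[c:8](C(C)(C)C)[cH:5]1`

One class holds both reactions shown: taken from left to right as drawn, either one is a 1,3-dipolar cycloaddition of a nitrile imine to an alkyne.

One group is all that changes between the two drawings: the isopropyl member has an isopropyl group on C8 of the alkyne, and the tert-butyl member has a tert-butyl group there. On the left-hand side of each reaction stand two molecules. One is the nitrile imine, shared by both members: an ethyl group on C6, a triple bond C6-N1, a positive charge on N1, a negative charge on N3, and a methyl group on N3. The other is a terminal alkyne, with a hydrogen on C5 and the varied group on C8, joined by the triple bond C5-C8. On the right-hand side stands one neutral molecule, built on a five-membered ring of C6, N1, N3, C8 and C5. It has two bonds that the left-hand side lacks: C6-C5 and N3-C8 form, and no bond breaks as drawn. C6-N1 and C5-C8, triple on the left-hand side, are ring bonds on the right-hand side, and the formal charges on N1 and N3 are gone. The varied group sits directly on C8 on both sides: an atom whose bonds change, and on the right-hand side a ring carbon bonded to N3 and C5.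

In the solvent model no structure is relaxed again: reactants and products stand as optimised in the gas phase; lower means further towards the negative; at 1.0 kcal/mol or less apart, two reaction energies are too close to call; right-hand side less left-hand side, taken between the separate, relaxed molecules of the two sides: that is either member's reaction energy; what is compared throughout is the electronic reaction energy at B3LYP-D3(BJ)/def2-SVP.

In the gas phase the isopropyl member shows a reaction energy of -110.9 kcal/mol, the tert-butyl member one of -108.8 kcal/mol: the isopropyl member is lower in reaction energy by 2.1 kcal/mol.

In a conductor-like polarizable continuum model of toluene, -109.7 kcal/mol is computed as the reaction energy of the isopropyl member, -107.6 kcal/mol as that of the tert-butyl member; the two differ by 2.1 kcal/mol, with the isopropyl member the lower.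

On paper, the tert-butyl member's reaction forwards and the isopropyl member's backwards add up to an exchange, whose energy is the tert-butyl member's reaction energy less the isopropyl member's.

Putting the conductor-like model of toluene in place of the gas phase shifts the isopropyl member's reaction energy by +1.2 kcal/mol and the tert-butyl member's by +1.2 kcal/mol; the difference is +2.1 kcal/mol both times: unchanged to the tenth.

The count for this class covers 190 pairs built from 199 reactions: signs aside, the median is 0.8 kcal/mol for a reaction energy's shift and 0.3 kcal/mol for a difference's change, and 0.7 kcal/mol bounds the change in eight pairs out of ten; of 136 pairs with a lower member in the gas phase, that member is still the lower in the conductor-like model of toluene in 126, the other one in none, and the call is too close in 10; the pairs counted for the class include this pair.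

Given a further pair from this class, the difference in the gas phase serves as the estimate in the conductor-like model of toluene, to within 0.7 kcal/mol eight times out of ten; the ranking is kept in 126 of 136 ranked pairs; single reaction energies are shifted at least twice as much, 0.8 kcal/mol against 0.3 kcal/mol in the median; the 0.7 kcal/mol reflects how the differences scatter, not how accurate the continuum model is.

The rule holds exactly here: the difference is the same to the tenth at both settings; in the gas phase as in the conductor-like model of toluene, the lower reaction energy belongs to the isopropyl member.

How often such an estimate holds was counted on some computed cases of the class; for further cases it may hold less often.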